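Look at the drawing with me: `COC(=O)C[N+:9](=[CH2:8])[O-:6].CN(C)[CH:3]=[CH2:1]>>COC(=O)C[N:9]1[CH2:8][C@H:3](N(C)C)[CH2:1][O:6]1`. C3 carries the dimethylamino group, and C1 is a plain methylene end. On the other partner, C8 is a methylene end too, N9 stands between C8 and O6, and N9 also bears a methylene that leads to the ester group. As drawn, from left to right, this step is a 1,3-dipolar cycloaddition of a nitrone to an alkene. Which bonds must appear? C8-C3 forms and O6-C1 forms. The product holds a five-membered ring.

What can you say from the structures alone? The forecaster reasoned that the dimethylamino group would make the alkene very rich in electrons and that the ester group would lower the acceptor level of the nitrone. It thought this match should keep the barrier down. It expected the pairing of C8 with C3 to be a poorer orbital match than the pairing of C8 with C1, and it reasoned that this should push the barrier up somewhat. The forecaster expected a step that runs downhill, and it reasoned that two strong new single bonds should outweigh the lost stabilisation of the nitrone.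

So how high is the barrier? What follows is electronic energy at ωB97M-V/def2-TZVP on geometries from B3LYP-D3(BJ)/def2-SVP in the gas phase, with each barrier counted from the separated molecules, wherever nothing else is named. The climb to the saddle point comes out as a barrier of 18.0 kcal/mol at ωB97M-V/def2-TZVP//B3LYP-D3(BJ)/def2-SVP in the gas phase, in electronic energy, above the separated molecules. The blind forecast of 14.0 kcal/mol for the barrier in electronic energy above the separated molecules at ωB97M-V/def2-TZVP//B3LYP-D3(BJ)/def2-SVP in the gas phase turned out 4.0 kcal/mol too low.

Now keep the saddle point and change the kind of energy. Take in the zero-point energy and you arrive at a barrier of 19.5 kcal/mol at ωB97M-V/def2-TZVP//B3LYP-D3(BJ)/def2-SVP in the gas phase, in electronic energy with zero-point energy, above the separated molecules. Enthalpy comes to a barrier of 18.6 kcal/mol at ωB97M-V/def2-TZVP//B3LYP-D3(BJ)/def2-SVP in the gas phase, in enthalpy, above the separated molecules. Free energy brings you to a barrier of 32.8 kcal/mol at ωB97M-V/def2-TZVP//B3LYP-D3(BJ)/def2-SVP in the gas phase, in free energy (harmonic, 1 atm), above the separated molecules. Treat the low modes after Grimme and you have a barrier of 33.5 kcal/mol at ωB97M-V/def2-TZVP//B3LYP-D3(BJ)/def2-SVP in the gas phase, in free energy (low modes after Grimme, 1 atm), above the separated molecules.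

What is a standard state? It is the reference concentration at which each dissolved species enters a free energy. On the molar standard state you get a barrier of 30.9 kcal/mol at ωB97M-V/def2-TZVP//B3LYP-D3(BJ)/def2-SVP in the gas phase, in free energy (harmonic, 1 M), above the separated molecules. With the low modes after Grimme, that becomes a barrier of 31.6 kcal/mol at ωB97M-V/def2-TZVP//B3LYP-D3(BJ)/def2-SVP in the gas phase, in free energy (low modes after Grimme, 1 M), above the separated molecules.

What happens if you hold the structures still and change the method? Keeping the structures of the saddle point and of the minima on both sides as B3LYP-D3(BJ)/def2-SVP gave them, the barrier in electronic energy above the separated molecules in the gas phase is 12.9 kcal/mol at B3LYP-D3(BJ)/def2-SVP, 19.6 kcal/mol at B3LYP/6-31G(d), 17.1 kcal/mol at M06-2X/6-311+G(d,p), 19.4 kcal/mol at M06-2X/def2-TZVP and 18.0 kcal/mol at ωB97M-V/def2-TZVP. Take the shifts one at a time. Set against B3LYP-D3(BJ)/def2-SVP, B3LYP/6-31G(d)//B3LYP-D3(BJ)/def2-SVP raises the barrier, counted from the separated molecules, by 6.7 kcal/mol; both barriers are in electronic energy in the gas phase. Next, set against B3LYP-D3(BJ)/def2-SVP, M06-2X/6-311+G(d,p)//B3LYP-D3(BJ)/def2-SVP raises the barrier, counted from the separated molecules, by 4.2 kcal/mol; both barriers are in electronic energy in the gas phase. Then, set against B3LYP-D3(BJ)/def2-SVP, M06-2X/def2-TZVP//B3LYP-D3(BJ)/def2-SVP raises the barrier, counted from the separated molecules, by 6.5 kcal/mol; both barriers are in electronic energy in the gas phase.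

And where does the step lead? The step ends at a reaction energy of -30.5 kcal/mol at ωB97M-V/def2-TZVP//B3LYP-D3(BJ)/def2-SVP in the gas phase, in electronic energy, between the separate, relaxed molecules of the two sides. The blind forecast of -30.0 kcal/mol for the reaction energy in electronic energy between the separate, relaxed molecules of the two sides at ωB97M-V/def2-TZVP//B3LYP-D3(BJ)/def2-SVP in the gas phase turned out 0.5 kcal/mol too high, which counts as a hit. The path spans a reaction energy of -22.0 kcal/mol at ωB97M-V/def2-TZVP//B3LYP-D3(BJ)/def2-SVP in the gas phase, in electronic energy, between the minima at the two ends of the path. Beside it stands a reaction energy of -14.9 kcal/mol at B3LYP-D3(BJ)/def2-SVP in the gas phase, in electronic energy, between the minima at the two ends of the path.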